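`O=Cc1ccccc1[C:7]1=[CH:3][C:1](=[O:10])[C:4](=[O:5])[O:9]1`

The bonds in question are O9-C4 and C4-C1, in the reaction as drawn: `O=Cc1ccccc1[C:7]1=[CH:3][C:1](=[O:10])[C:4](=[O:5])[O:9]1>>O=Cc1ccccc1[C:7]([CH:3]=[C:1]=[O:10])=[O:9].[C-:4]#[O+:5]`. The step drawn here, read from left to right, is a loss of carbon monoxide from a furan-2,3-dione to an alpha-oxoketene. The reactant holds a five-membered ring of O9, C7, C3, C1 and C4, with O9 as its one oxygen. C4 carries the carbonyl oxygen O5, C1 carries the carbonyl oxygen O10, and C4-C1 joins these two carbonyl carbons. C3-C7 is the double bond of the ring. C3 bears one hydrogen. C7 bears a benzene ring, and the ring carbon next to the point of attachment carries a formyl group. Two bonds break, O9-C4 and C4-C1, and no bond forms between atoms that were apart. The product carbon monoxide is C4 and O5 alone, with C4-O5 drawn as a triple bond where the reactant has a double bond. The other product is an open chain. In it, O9-C7 rises to a double bond, which makes C7 a ketone carbon. C3-C7 drops to a single bond. C1-C3 rises to a double bond. C1 then has double bonds to both C3 and O10, the ketene unit, and C3 links that unit to the ketone carbon C7. The geometries are those optimised in the gas phase, and a solvent model enters by single-point energies on them; as its zero a barrier has the reactant at its lowest located minimum; one level serves throughout, B3LYP-D3(BJ)/def2-SVP, and the energies are electronic. This step's barrier is 28.7 kcal/mol in the gas phase and 30.0 kcal/mol in a conductor-like polarizable continuum model of toluene; the shift with the change of medium is +1.3 kcal/mol. Among the steps counted for the class, 368 in all, eight of ten shifts lie from +0.9 kcal/mol to +2.0 kcal/mol, around a median of +1.7 kcal/mol; this step is one of the counted; it lies within that span. As for a further step of this class, the estimate of the barrier in the conductor-like model of toluene is the value in the gas phase plus 1.7 kcal/mol, in most cases within 0.8 kcal/mol, the farthest that the span runs from its median; such a margin leaves the continuum model's own error aside. On the present step 28.7 kcal/mol plus 1.7 kcal/mol comes out at 30.4 kcal/mol; the barrier computed in the conductor-like model of toluene is 30.0 kcal/mol; the gap, 0.4 kcal/mol, lies inside the margin; without the 1.7 kcal/mol of the rule the gap is 1.3 kcal/mol.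

How often such an estimate holds was counted on some computed cases of the class; for further cases it may hold less often.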